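I begin with the drawing: `C[S@@:4](=O)[O:6][CH2:1][C:7](c1ccccc1Cl)=[CH2:2]>>C[S@:4](=O)([CH2:2][C:7](c1ccccc1Cl)=[CH2:1])=[O:6]`. S4 carries a methyl group, an oxo oxygen and O6. O6 links S4 to C1, a methylene carbon. C1 is bonded to C7, and C7 carries an ortho-chlorophenyl group and a double bond to C2, a methylene end. On the right, S4 holds C2, the methyl group and two oxygens.

So C2-S4 forms and C1-O6 breaks. C7-C1 rises to a double bond, C2-C7 drops to a single bond, and O6-S4 rises to a double bond. At the transition state the reacting atoms form a ring of five atoms.

As drawn, from left to right, this step is a [2,3] rearrangement of an allyl sulfinate to an allyl sulfone.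

I have one saddle point, and I want to pin down its barrier. How high is it? What does each kind of energy do to the number? What does each level of theory do to it? Where does the step end?

I need a reference before I quote anything. What follows is electronic energy at ωB97M-V/def2-TZVP on geometries from B3LYP-D3(BJ)/def2-SVP in the gas phase wherever nothing else is named, with each barrier counted from the reactant at its lowest located minimum. The calculation finds a barrier in electronic energy above the reactant at its lowest located minimum at ωB97M-V/def2-TZVP//B3LYP-D3(BJ)/def2-SVP in the gas phase that comes to 38.0 kcal/mol.

I start with the kind of energy and add zero-point energy. That gives a barrier in electronic energy with zero-point energy above the reactant at its lowest located minimum at ωB97M-V/def2-TZVP//B3LYP-D3(BJ)/def2-SVP in the gas phase that comes to 37.1 kcal/mol.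

Enthalpy is my next stop. The enthalpy of activation is the enthalpy of the transition state minus the enthalpy of the reactant. I write down a barrier in enthalpy above the reactant at its lowest located minimum at ωB97M-V/def2-TZVP//B3LYP-D3(BJ)/def2-SVP in the gas phase that comes to 36.6 kcal/mol. Going from electronic energy to enthalpy at B3LYP-D3(BJ)/def2-SVP in the gas phase lowers the barrier, counted from the reactant at its lowest located minimum, by 1.4 kcal/mol.

I note a barrier in free energy (harmonic, 1 atm) above the reactant at its lowest located minimum at ωB97M-V/def2-TZVP//B3LYP-D3(BJ)/def2-SVP in the gas phase that comes to 38.1 kcal/mol. I switch the standard state. Now I have a barrier in free energy (harmonic, 1 M) above the reactant at its lowest located minimum at ωB97M-V/def2-TZVP//B3LYP-D3(BJ)/def2-SVP in the gas phase that comes to 38.1 kcal/mol.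

I go back to the first standard state and change the treatment of the low modes. The entry is a barrier in free energy (low modes after Grimme, 1 atm) above the reactant at its lowest located minimum at ωB97M-V/def2-TZVP//B3LYP-D3(BJ)/def2-SVP in the gas phase that comes to 37.6 kcal/mol. One switch of standard state remains. It brings me to a barrier in free energy (low modes after Grimme, 1 M) above the reactant at its lowest located minimum at ωB97M-V/def2-TZVP//B3LYP-D3(BJ)/def2-SVP in the gas phase that comes to 37.6 kcal/mol.

Now I hold the geometries fixed and change the level of theory. The barrier in electronic energy above the reactant at its lowest located minimum in the gas phase, always with the saddle point and the minima on both sides as optimised at B3LYP-D3(BJ)/def2-SVP, comes to 35.9 kcal/mol at B3LYP-D3(BJ)/def2-SVP, 43.3 kcal/mol at M06-2X/6-31G(d), 39.1 kcal/mol at M06-2X/def2-TZVP, 43.4 kcal/mol at ωB97X-D/def2-SVP and 38.0 kcal/mol at ωB97M-V/def2-TZVP. I take each one against the level of the geometry. Set against B3LYP-D3(BJ)/def2-SVP, M06-2X/6-31G(d)//B3LYP-D3(BJ)/def2-SVP raises the barrier, counted from the reactant at its lowest located minimum, by 7.4 kcal/mol, both in electronic energy in the gas phase. Set against B3LYP-D3(BJ)/def2-SVP, M06-2X/def2-TZVP//B3LYP-D3(BJ)/def2-SVP raises the barrier, counted from the reactant at its lowest located minimum, by 3.2 kcal/mol, both in electronic energy in the gas phase. Set against B3LYP-D3(BJ)/def2-SVP, ωB97X-D/def2-SVP//B3LYP-D3(BJ)/def2-SVP raises the barrier, counted from the reactant at its lowest located minimum, by 7.5 kcal/mol, both in electronic energy in the gas phase.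

That leaves the end of the path. The step shows a -11.2 kcal/mol reaction energy in electronic energy between the minima at the two ends of the path at ωB97M-V/def2-TZVP//B3LYP-D3(BJ)/def2-SVP in the gas phase. The path shows a 2.6 kcal/mol reaction energy in electronic energy between the minima at the two ends of the path at B3LYP-D3(BJ)/def2-SVP in the gas phase.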